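Which bonds change in this ring, and what should I allow for on its barrier? Good question; take the drawing and look at what stands around the atoms that react: `CC(=O)[C:9]1=[CH:1][CH2:6]N(C)[CH2:7]1>>CC(=O)[c:9]1[cH:1][cH:6]n(C)[cH:7]1.[H][H]`. The step drawn here, read from left to right, is a loss of dihydrogen from a five-membered ring (a 1,4-elimination across the ring).

The reactant is a five-membered ring of four carbons and one nitrogen, with one carbon-carbon double bond in it. The nitrogen carries a methyl group and has a methylene carbon on either side of it: C6 on one side, C7 on the other. C6 holds H6 and a second hydrogen, and C7 holds H7 and a second hydrogen. Next to C7 stands C9, which carries an acetyl group and no hydrogen. Next to C6 stands C1, which carries one hydrogen. C9 and C1 are the two ends of the double bond. The hydrogens that leave therefore sit one on each carbon flanking the nitrogen, and the acetyl group stands on the ring carbon next to one of them.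

Now follow the bonds. H6-C6 breaks and C7-H7 breaks. H6-H7 forms, and these two atoms leave as dihydrogen. In the ring, C6-C1 rises to a double bond, C9-C7 rises to a double bond, and C1-C9 drops to a single bond. No ring atom leaves, and the acetyl and methyl groups stay where they are drawn. What is new in the ring product is its pair of double bonds, and C6 and C7 now bear one hydrogen each.

Geometries from B3LYP-D3(BJ)/def2-SVP; on them electronic energies in the gas phase, barriers from the reactant at its lowest located minimum. At B3LYP/def2-SVP this step's barrier is 46.3 kcal/mol, at B3LYP-D3(BJ)/def2-SVP 44.8 kcal/mol: a move by -1.5 kcal/mol. In its class, 149 steps computed alike, the same change comes to -1.5 kcal/mol in the median and to between -2.1 kcal/mol and -0.9 kcal/mol in eight of ten: this step lies inside that span. What to allow for on a next step of this class computed alike: 0.6 kcal/mol around the barrier at B3LYP/def2-SVP with the class's median added, as in eight of ten or more of these steps. Held against this step: the sum, 44.8 kcal/mol, lies 0.0 kcal/mol from the barrier at B3LYP-D3(BJ)/def2-SVP, 44.8 kcal/mol: inside the allowance.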